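The bonds to be made and broken in this step are read from `C/[N+:4]([CH2-:5])=[CH:7]/c1ccc(F)cc1.CC(=O)[C:6]#[CH:8]>>CC(=O)[C:6]1=[CH:8][CH2:5][N:4](C)[C@H:7]1c1ccc(F)cc1`. As drawn, from left to right, this step is a 1,3-dipolar cycloaddition of an azomethine ylide to an alkyne.

C7-C6 and C5-C8 are the new bonds on the product side, and neither has a counterpart among the reactants. No pair of bonded atoms comes apart: C7-N4 drops to a single bond, and C6-C8, a triple bond in the alkyne, is a double bond in the product. The ylide `[CH2-:5]/[N+:4](C)=[CH:7]\c1ccc(F)cc1` is an open chain of three heavy atoms, C5, N4 and C7. C5 is a methylene end with a formal negative charge. N4 carries the formal positive charge and a methyl group, and it is doubly bonded to C7, which bears one hydrogen and a para-fluorophenyl group. The alkyne `[CH:8]#[C:6]C(C)=O` is a methyl ketone with a terminal triple bond: C6 bears the acetyl group and C8 bears one hydrogen. Each end of the ylide meets one end of the triple bond, and the carbon with the aryl group meets the carbon with the acetyl group. The product `CC(=O)[C:6]1=[CH:8][CH2:5][N:4](C)[C@H:7]1c1ccc(F)cc1` is one neutral molecule that holds every atom of both reactants, and no by-product is drawn. Its ring has five atoms, in the order N4, C5, C8, C6, C7. N4 has three single bonds, to C5, C7 and the methyl carbon. C5 is a ring methylene between N4 and C8. C7 is a stereocentre with four different neighbours, and the drawing gives it one configuration.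

A reaction energy is the difference between the separate, relaxed molecules of the two sides; both levels are run on one set of geometries, from B3LYP-D3(BJ)/def2-SVP; the comparison is of electronic energies in the gas phase. For this step the calculation gives a reaction energy of -78.6 kcal/mol at B3LYP/def2-SVP and of -87.3 kcal/mol at B3LYP-D3(BJ)/def2-SVP; the shift is -8.7 kcal/mol. Among the 482 steps counted for this class, the median shift is -7.4 kcal/mol, with eight of ten between -9.2 kcal/mol and -6.0 kcal/mol; this step, one of those counted, lies inside that span. As to a further step of the class, take 7.4 kcal/mol off the value at B3LYP/def2-SVP, and the result estimates its reaction energy at B3LYP-D3(BJ)/def2-SVP, give or take 1.8 kcal/mol, that span's farthest reach from its median; such a margin covers the move from one level to the other and says nothing of the error left at the second. For this step the rule yields -78.6 kcal/mol less 7.4 kcal/mol, that is -86.0 kcal/mol, where B3LYP-D3(BJ)/def2-SVP gives -87.3 kcal/mol; the difference, 1.3 kcal/mol, is inside the margin.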